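Around the reacting atoms in `O=[N+]([O-])c1ccc([C@H:4]2[CH:2]=[CH:6][S:8]2)cc1>>O=[N+]([O-])c1ccc(/[CH:4]=[CH:2]/[CH:6]=[S:8])cc1`, C4 carries a para-nitrophenyl group and one hydrogen and is the stereocentre of the reactant, C2 and C6 carry one hydrogen each, and S8 carries nothing beyond its two ring bonds. As drawn, from left to right, this step is a four-electron ring opening of a 2H-thiete.

Note to self on what each molecule is. The reactant is a four-membered ring of C4, C2, C6 and S8, with one double bond in it, between C2 and C6, and sulfur as its one heteroatom. The product is an open chain of the same atoms, with the aryl group on C4 at one end and S8 at the other, as the sulfur of a thioaldehyde. One molecule goes in, one comes out, and they are isomers. Now the bonds, as drawn. S8-C4 breaks, and that opens the ring. S8-C6 rises to a double bond. C2-C4 rises to a double bond, drawn trans, with the aryl group and C6 on opposite sides. C6-C2 drops to a single bond. C4 is no stereocentre in the product.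

The barriers told here are electronic energies, all at B3LYP-D3(BJ)/def2-SVP; the zero of every barrier is the reactant at its lowest located minimum; nothing was optimised in a solvent model: the gas-phase geometries are kept, and the energy in such a model is computed on them as they are. The barrier of this step is 16.3 kcal/mol in the gas phase, 15.8 kcal/mol in a conductor-like polarizable continuum model of toluene, a shift of -0.5 kcal/mol with the change of medium. With 106 steps of this class counted, the barrier shifts by a median of -0.6 kcal/mol, in eight of ten steps by -1.1 kcal/mol to -0.1 kcal/mol; this step, itself counted, lies within that span. With a further step of the class in view, the class's rule gives that step's barrier in the conductor-like model of toluene as the one in the gas phase less 0.6 kcal/mol; the margin on that is 0.5 kcal/mol, the span's greatest distance from the median; the margin is as wide as the shift scatters in the class and says nothing of a model's accuracy; more than half of the median shift is margin here (0.5 kcal/mol of 0.6 kcal/mol): the direction carries to a further step, the size much less so. This step's barrier by the rule is 16.3 kcal/mol less 0.6 kcal/mol, which is 15.7 kcal/mol, and the calculation in the conductor-like model of toluene has 15.8 kcal/mol, and that leaves 0.1 kcal/mol, inside the margin; with nothing taken off the gap would be 0.5 kcal/mol. With the geometries unchanged, a better level, ωB97M-V/def2-TZVP, gives this step a gas-phase barrier of 24.0 kcal/mol.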